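The bonds to be made and broken are read off `[CH2:1]=[CH:8][CH:9]=[O:3].C[C:7]1=[CH:4]C1>>C[C@@:7]12C[C@@H:4]1[O:3][CH:9]=[CH:8][CH2:1]2`: C1-C7 and O3-C4 form, C1-C8, C9-O3 and C7-C4 each drop to a single bond, and C8-C9 rises to a double bond. As drawn, from left to right, this step is a hetero-Diels-Alder reaction of a heterodiene with an alkene.

The heterodiene is `[CH2:1]=[CH:8][CH:9]=[O:3]`, an open chain of four heavy atoms with a double bond at each end and a single bond in the middle. Its two termini are the atoms that take up new partners. C1 is a methylene end, bearing two hydrogens and attached to C8. O3 is the carbonyl oxygen of an aldehyde group and is attached to C9 alone. The two inner atoms, C8 and C9, each bear one hydrogen, and neither carries any other group.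

The alkene is `C[C:7]1=[CH:4]C1`, a three-membered ring made up of C7, C4 and one unlabelled methylene carbon. Its two alkene carbons are substituted differently. C7 bears a methyl group and is attached to the ring methylene. C4 bears one hydrogen and is attached to the same ring methylene. The methyl group is thus the one substituent at the reacting atoms of either partner, and it stands on the carbon that receives C1. The oxygen end of the heterodiene receives C4, the carbon that bears hydrogen.

The product is `C[C@@:7]12C[C@@H:4]1[O:3][CH:9]=[CH:8][CH2:1]2`. Its six-membered ring runs through C1, C8, C9, O3, C4 and C7, and its three-membered ring survives, now fused to the six-membered ring along the bond between C4 and C7. In this structure C7 is a quaternary carbon, bonded to the methyl group, the ring methylene, C4 and C1. C4 bears the ring oxygen O3, the ring methylene, C7 and one hydrogen. O3 is attached to C4 and C9, which makes it an ether oxygen on a carbon-carbon double bond between C8 and C9, and C1 is now a methylene group within the six-membered ring.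

At the saddle point the reacting atoms form a ring of six atoms.

How far a bond has come means the share that it has made of its change in Wiberg bond order between the path's two ends; energies are electronic, at B3LYP-D3(BJ)/def2-SVP, in the gas phase, counted from the complex of the two partners. 11.8 kcal/mol up to the saddle point, -50.4 kcal/mol from end to end of the path. At the saddle point C1-C7 measures 2.16 Å (bond order 0.35) and O3-C4 measures 2.24 Å (bond order 0.23). There the two forming bonds have come 29% of their way on the mean; in its class, 153 steps computed alike, the median is 36% and eight of ten lie between 28% and 42%: this step lies at the lower edge of that span, within a point of its end. Halved at the median of their reaction energies, -28.7 kcal/mol, these steps show a median of 32% at the saddle points of the more downhill half and of 39% in the other half: in this class the bonds have come less far at the saddle points of the more downhill steps; this step is of the more downhill half. Three classes, computed alike and ordered by their median reaction energies, each with that median and, behind it, the median of how far the bonds have come at its saddle points: a 1,3-dipolar cycloaddition of a nitrile imine to an alkene, 292 steps: -56.1 kcal/mol, 23%; this step's class, 153 steps: -28.7 kcal/mol, 36%; a five-centre loss of nitrous acid from a nitroalkane, 46 steps: +17.8 kcal/mol, 61%. Over the steps of this step's class the bond in C1-C7's place is the further along at the saddle point in 67 of every 100, the one in O3-C4's place in 0; in 33 the two are level or no call can be made; for this step no call can be made. A next step of this step's class has 8 points to allow for around the class's median: eight of ten or more of its steps keep within that; less far the more downhill that next step is.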